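What the forecaster could see was the pair of drawn structures, the list of bonds that change, and the level and medium of the calculation; what it could not see was any energy, any distance, any bond order. The open chain is `C/[CH:4]=[CH:9]\[C:7](N)=[C:1](O)O`, and the ring it closes to is `C[CH:4]1[C:1](O)(O)[C:7](N)=[CH:9]1`. C1 carries two hydroxyl groups, C7 carries the amino group, and C4 carries the methyl group. C4 and C9 are joined by a cis double bond, so the methyl group and C7 lie on the same side. In the product the C1-C4 bond forms and a ring of four carbon atoms results. C1-C7 drops to a single bond, C7-C9 rises to a double bond, and C9-C4 drops to a single bond. No bond breaks.

The forecaster reasoned that the step is a thermal electrocyclic ring closure of a four-electron chain. It reasoned that the cost would lie in the conjugation given up and in the tension built into the small ring. To the forecaster the opening of such a ring was the easier direction, so the closure should run against the energy gradient. From this the forecaster inferred that the transition state would lie late, and that it should look like the ring. On the height of the barrier, the forecaster thought of the unsubstituted parent diene as a reference. It reasoned that the amino group would stabilise the open form and push the barrier up, while the unequal polarised chain ends might pull it slightly down. The substituted case was expected to stay near the parent value. The forming bond was expected to be long at the transition state.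

Turning to the calculation, the geometry comes before the energies. The path runs in one stage, and the saddle point has a single imaginary frequency of 457i cm-1. At this point the calculation gives a C1-C4 distance of 2.26 Å at the transition state, to be set beside a C1-C4 distance of 1.59 Å at the product end of the path. On this length, the blind forecast of 2.15 Å for C1-C4 at the transition state came out 0.11 Å too short, which counts as a hit.

For the energies a convention is needed: barriers are counted from the minimum at the reactant end of the path; unless something else is named they are given in electronic energy, in the gas phase, at ωB97M-V/def2-TZVP//B3LYP-D3(BJ)/def2-SVP. The two ends of the path are linked by a reaction energy in electronic energy between the minima at the two ends of the path at ωB97M-V/def2-TZVP//B3LYP-D3(BJ)/def2-SVP in the gas phase that comes to 6.5 kcal/mol. For the climb itself the calculation gives a 50.0 kcal/mol barrier in electronic energy above the minimum at the reactant end of the path at M06-2X/def2-TZVP//B3LYP-D3(BJ)/def2-SVP in the gas phase. The value to be judged is a 48.8 kcal/mol barrier in electronic energy above the minimum at the reactant end of the path at ωB97M-V/def2-TZVP//B3LYP-D3(BJ)/def2-SVP in the gas phase. On the barrier, the blind forecast of 39.0 kcal/mol for the barrier in electronic energy above the minimum at the reactant end of the path at ωB97M-V/def2-TZVP//B3LYP-D3(BJ)/def2-SVP in the gas phase came out 9.8 kcal/mol too low.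

There remains the question of where along the path the saddle point stands. For this, bond orders are Wiberg bond orders in the IAO basis and charges are IAO charges, at B3LYP-D3(BJ)/def2-SVP. The calculation gives a bond order of 0.43 for C1-C4 at the transition state, and C1-C4 has made 43% of its change in bond order. Around the rest of the ring it gives a bond order of 1.20 for C1-C7, a bond order of 1.48 for C7-C9 and a bond order of 1.36 for C9-C4. On the position of the transition state, the blind forecast that the transition state would be late does not hold: this is a central transition state.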